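`N[C:3](=O)[C:11](=[O:6])/[C:2](N)=[CH:1]/O>>N[C:3](=O)[C@@H:1](O)[C:2](N)=[C:11]=[O:6]` is the first reaction, and five atoms carry labels in it. C3 is the carbonyl carbon of a primary amide group, which bears an amino nitrogen and a carbonyl oxygen. C11 is the carbonyl carbon of a ketone, and O6 is the oxygen double-bonded to it. C2 is an alkene carbon that bears a further amino group. C1 is the other alkene carbon, with one hydrogen and a hydroxyl group on it. The four carbons make an open chain in the sequence C3, C11, C2, C1, with the two carbonyl groups on neighbouring carbons and the alkene joined directly to the ketone. The hydroxyl group and the amino group stand on the two ends of one carbon-carbon double bond. C3-C1 forms and C11-C3 breaks, so the amide group moves from C11 to C1, past C2. C2-C1 drops to a single bond and C11-C2 rises to a double bond. C11-O6 is drawn double on both sides of the arrow. At the end C1 is a saturated carbon with four different substituents: its hydrogen, its hydroxyl group, the amide group and C2. It is a stereocentre in the product drawing, and the reactant drawing has none. C2 keeps its amino group and now belongs to a ketene unit, with C2, C11 and O6 joined by two cumulated double bonds. The ketone and the alkene of the reactant are gone, and the amide group is intact. At the transition state C1, C2, C11 and C3 form a ring, four of the five named atoms, and C11-O6 lies outside it. The hydrogens of this molecule sit on the two nitrogens, on the hydroxyl oxygen and on C1, and each stays on its atom from reactant to product.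

`O[C@@H]1C[C@H:10]([OH:13])[CH2:9]1>>O[C@H](C[CH:10]=[O:13])[CH3:9]` is the second reaction, with four named atoms. The reactant is a four-membered carbon ring bearing two hydroxyl groups. C10 is a ring carbon with one of those hydroxyl groups, O13 is the oxygen of that group, and H13 is the hydrogen on O13. C9 is a ring methylene carbon bonded to C10. The other hydroxyl group stands on the ring carbon that shares no bond with C10, and a further methylene carbon completes the ring. C9-C10 breaks, so the ring opens to a chain of four carbons. O13-H13 breaks and C9-H13 forms, so H13 passes from oxygen to carbon. C10-O13 rises to a double bond. At the end C9 is a methyl carbon, and C10 is an aldehyde carbon that keeps its own hydrogen. The unlabelled hydroxyl group is still in place on its carbon, which now bears the methyl group and links through the other methylene carbon to the aldehyde. The reacting atoms C9, C10, O13 and H13 form a ring of four atoms at the transition state. The remaining hydrogens sit on the carbons and on the unlabelled hydroxyl oxygen, and each stays on its atom.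

Side by side, the two drawings share a few features. In each a carbon-carbon bond breaks, in each the product has a carbon-oxygen double bond at a carbon that changed its neighbours, and in each four atoms make a ring at the transition state. They part in what moves: a whole amide group travels between carbons in the first reaction, a single hydrogen travels from oxygen to carbon in the second. The first reaction starts and ends as an open chain, while the second turns a ring into a chain. The first reaction trades a ketone for a ketene, the second a hydroxyl-bearing ring carbon for an aldehyde carbon. Nitrogen stands in the first drawing alone.

For this pair of rearrangements, one or more of the bonds that form or break in the second reaction end at a hydrogen atom, in the first reaction none does; both start from one molecule and end as one; the two are paired because their electronic barriers lie within 5.0 kcal/mol, their heavy atoms within three, they share no molecule and are not of one class. Each barrier is counted from the minimum at the reactant end of the path; all stand at ωB97M-V/def2-TZVP on geometries from B3LYP-D3(BJ)/def2-SVP in the gas phase. A frequency calculation at B3LYP-D3(BJ)/def2-SVP gives the zero-point and thermal terms; the temperature is 298.15 K. The barrier of the first reaction, kind by kind, in kcal/mol: 76.3 (electronic energy), 73.3 (with zero-point energy), 73.6 (enthalpy), 73.2 (free energy, harmonic, 1 atm), 73.0 (free energy, low modes after Grimme, 1 M). The second reaction's barrier in kcal/mol: electronic energy 77.1; with zero-point energy 72.5; enthalpy 72.5; free energy (harmonic, 1 atm) 72.6; free energy (low modes after Grimme, 1 M) 72.6. From 1 atm to 1 M neither free-energy barrier moves: in each reaction one species becomes one saddle point. What is left of the last step once the standard state is set aside, -0.2 in the first reaction and 0.0 kcal/mol in the second, is the low modes' treatment after Grimme.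

The two barriers lie within 1.0 kcal/mol of each other at both ends of the series, in electronic energy and in free energy (low modes after Grimme, 1 M). Zero-point energy changes the first reaction's barrier less the second's by +1.6, the step to enthalpy by +0.3, the step to free energy by -0.5 and the last step by -0.2 kcal/mol: +1.2 kcal/mol in all, from -0.8 kcal/mol in electronic energy to +0.4 kcal/mol in free energy (low modes after Grimme, 1 M); a plus raises the first reaction's barrier against the second's. Of the four steps zero-point energy moves the gap most; that step leads in 74 of every 100 pairs of this kind (a hydrogen at the changing bonds in one reaction alone; both from one molecule to one) chosen as this one is, computed alike, in which one step leads at all. Zero-point energy shifts the second reaction's barrier by -4.6 and the first reaction's by -3.0 kcal/mol; the lower of the two steps is the second reaction's. The bond O13-H13 that breaks belongs to the hydroxyl group on C10, the ring carbon bonded to C9. As drawn, the first reaction starts with six bonds to hydrogen, the second with eight. Above 2,500 cm-1 the first reaction has six modes in the reactant and six at the saddle point, the second eight and seven; in both the first count equals the number of bonds to hydrogen atoms; O13-H13, the one bond to hydrogen that breaks in the second reaction, stands beside one such mode that is missing at its saddle point; the first reaction has no bond to hydrogen that breaks and keeps every such mode. Of the two zero-point steps the modes above 2,500 cm-1 give -0.5 in the first reaction and -5.5 kcal/mol in the second, the lower in the second reaction; all other modes together give -2.5 in the first and +0.9 kcal/mol in the second. The zero-point step is the lower where a hydrogen is among the atoms whose bonds form or break, as in 79 of 100 pairs of this kind; here every pair of the kind is counted, whichever step leads, and only the two zero-point steps are compared. Stretches of bonds to hydrogen make up the modes above 2,500 cm-1; the second reaction's saddle point has one such stretch fewer than the reactant, that of the bond to hydrogen that breaks, and that stretch's zero-point energy comes off the barrier; the modes above 2,500 cm-1 put 5.0 kcal/mol between the two zero-point steps, and all other modes together close 3.4 kcal/mol of that gap again.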